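`C[C@:5]1(c2ccncc2)[CH2:6][O:4][C:8]1=O`

Two bonds have to break, C5-C6 and O4-C8, and two have to rise to double bonds, C5-C8 and C6-O4, in `C[C@:5]1(c2ccncc2)[CH2:6][O:4][C:8]1=O>>C[C:5](c1ccncc1)=[C:8]=O.[CH2:6]=[O:4]`. As drawn, from left to right, this step is a [2+2] cycloreversion of a beta-lactone to a ketene and a carbonyl compound. The reactant, `C[C@:5]1(c2ccncc2)[CH2:6][O:4][C:8]1=O`, is built on a four-membered ring of three carbons and one oxygen, running C5, C6, O4, C8 and back to C5. C8 is the carbonyl carbon of the lactone: it carries a doubly bonded oxygen outside the ring and is tied to O4 on one side and to C5 on the other. O4 is the ring oxygen, between C8 and C6. C6 is a methylene carbon with two hydrogens, bonded to O4 and C5. C5 is a quaternary carbon and the one stereocentre of the molecule: it bears a methyl group and a pyridine ring, joined through the ring carbon opposite the nitrogen, and its other two bonds are the ring bonds to C6 and C8. The two bonds that break are opposite edges of the ring, and the two that stay are the other pair of opposite edges. No bond within the methyl group or the pyridine ring changes as drawn. One molecule gives two. In the ketene `C[C:5](=[C:8]=O)c1ccncc1`, C8 stands between two double bonds, one to C5 and one to its oxygen, and C5 now bears the methyl group and the pyridine ring and is no longer a stereocentre. The other product, `[CH2:6]=[O:4]`, is formaldehyde, with C6 holding its two hydrogens and a double bond to O4. Electronic energies in the gas phase, barriers from the reactant at its lowest located minimum; both levels on geometries from B3LYP-D3(BJ)/def2-SVP. The barrier of this step: 57.0 kcal/mol at B3LYP-D3(BJ)/def2-SVP; 54.9 kcal/mol at B3LYP-D3(BJ)/def2-TZVP; the move, -2.1 kcal/mol. In its class, 161 steps computed alike, the same change comes to -2.7 kcal/mol in the median and to between -3.6 kcal/mol and -2.3 kcal/mol in eight of ten: this step lies over the upper end of that span. A next step of this class computed alike: its barrier at B3LYP-D3(BJ)/def2-SVP plus the class's median, give or take 0.9 kcal/mol, is what to expect at B3LYP-D3(BJ)/def2-TZVP: it held in eight of ten or more of these steps. Held against this step: the sum, 54.3 kcal/mol, lies 0.6 kcal/mol from the barrier at B3LYP-D3(BJ)/def2-TZVP, 54.9 kcal/mol: inside the allowance. This step's barrier is better taken from ωB97M-V/def2-TZVP, which on the same geometries gives 64.2 kcal/mol.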